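As drawn, the first reactant `[H]/N=[CH:5]\[CH2:6]O` carries an imine carbon, C5, which bears one hydrogen and is doubly bonded to an unlabelled nitrogen with a hydrogen of its own. Next to C5 sits the methylene carbon C6, and on C6 stands a hydroxyl group. The second reactant `[O-:3][NH+:8]=[CH2:2]` has three heavy atoms: a methylene carbon C2, doubly bonded to N8, which carries a hydrogen and a formal positive charge, and O3, which carries the formal negative charge. The product `[H]/N=[CH:5]\[O:3][NH:8][CH2:2][CH2:6]O` is a single open chain.

Setting the two sides next to each other shows what has to change. C5-O3 forms and C6-C2 forms, while C6-C5 breaks. The hydroxymethyl group is therefore attached to C2 in the product, where in the reactant it was attached to C5, and the three atoms of the second reactant stand between C5 and C6. C2-N8, drawn double in the reactant, drops to a single bond. The imine double bond at C5 is drawn the same on both sides. The reacting atoms C6, C5, O3, N8 and C2 form a ring of five atoms at the saddle point.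

A forecaster who saw only the structures reasoned that the cost would lie in breaking a saturated carbon-carbon bond. It reasoned that no pi bond of the imine partner would be consumed, and that the hydroxyl group on C6 would give the migrating carbon only weak help. The forecaster thought that electron density arriving at C5 from O3 should push C6 out, so the breaking bond was expected to be stretched and depleted. The forming carbon-carbon bond was expected to be long at that point, since in the forecaster's view C2 would have to pyramidalise and give up its double bond to N8.

What does the geometry of the saddle point show? The calculation gives 2.44 Å for C6-C2 and 1.64 Å for C5-O3 and 2.06 Å for C6-C5 at the transition state. On the forming carbon-carbon distance: the forecast of 2.25 Å for C6-C2 came out 0.19 Å too short. On the breaking one: the forecast of 2.05 Å for C6-C5 came out 0.01 Å too short, which counts as a hit.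

Distances alone say nothing on shares of change, and for that bond orders are needed; charges are IAO charges and bond orders are Wiberg bond orders in the IAO basis, at B3LYP-D3(BJ)/def2-SVP on the data set's geometries. The calculation finds that C6-C5 has made 50% of its change in bond order at the transition state, and that C6-C2 has made 27% of its change in bond order. On these two carbon-carbon bonds: the blind forecast that C6-C5 would be further along than C6-C2 at the transition state holds: at the transition state, C6-C5 is further along than C6-C2. For the carbon-oxygen bond the calculation finds that C5-O3 has made 60% of its change in bond order at the transition state, and C5-O3 is further along than C6-C2 at the transition state. For the carbon-nitrogen bond the calculation gives C2-N8 with a bond order of 1.46 at the transition state. For the position of the saddle point between the two sides, on average the three forming and breaking bonds stand at 46% of their change in bond order, and the transition state is central.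

How high is the barrier? A convention comes before the energies: barriers are counted from the separate reactants, each as the data set optimised it on its own; unless something else is named they are given in electronic energy, in the gas phase, at B3LYP-D3/TZVP. The saddle point and the energies, at B3LYP-D3/TZVP, come from the RGD1 data set, which assigned the saddle point to this reaction with a trained classifier and reports no path followed from it at a DFT level; ours, on the data set's geometries, are the bond orders and charges, at B3LYP-D3(BJ)/def2-SVP. What is and is not shown about the assignment of this saddle point is contained in that statement. The calculation gives a barrier in electronic energy at B3LYP-D3/TZVP in the gas phase (above the separate reactants, each as the data set optimised it on its own) that comes to 64.3 kcal/mol. On the height: the blind forecast of 47.0 kcal/mol for the barrier in electronic energy at B3LYP-D3/TZVP in the gas phase (above the separate reactants, each as the data set optimised it on its own) came out 17.3 kcal/mol too low. For the comparison of the two sides the calculation gives a reaction energy of -27.0 kcal/mol in electronic energy at B3LYP-D3/TZVP in the gas phase (between the molecules of the two sides, each as the data set optimised it on its own). For the way back, the calculation gives a reverse barrier of 91.2 kcal/mol in electronic energy at B3LYP-D3/TZVP in the gas phase (above the product as the data set optimised it on its own).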